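In this case the forecaster worked from the drawn structures, with the bonds that change, the level and the medium beside them. It had no number of the calculation: no energy, no length, no bond order. Nothing in the drawing gives the height of a barrier or a distance at the saddle point. The reaction as drawn is `C[N-:9][N+:7]#[C:6]C(F)(F)F.C[C:5](C1OCCO1)=[CH2:8]>>C[N:9]1[N:7]=[C:6](C(F)(F)F)[CH2:8][C@:5]1(C)C1OCCO1`. The step drawn here, read from left to right, is a 1,3-dipolar cycloaddition of a nitrile imine to an alkene. Of the two reactants, partner A is `C[N-:9][N+:7]#[C:6]C(F)(F)F`, which bears C6, N7 and N9, and partner B is `[CH2:8]=[C:5](C)C1OCCO1`, which bears C5 and C8.

In partner A, N9 bears a methyl group and a formal negative charge, N7 bears a formal positive charge, and C6 carries the trifluoromethyl group. C6 and N7 are drawn with a triple bond here, and a double bond in the product. In partner B, C5 carries a methyl group and a five-membered acetal ring, and C8 is a methylene end. C5 and C8 are drawn with a double bond here, and a single bond in the product. Two bonds form, C6-C8 and N9-C5, and they close a ring of five atoms, with C5 as a quaternary stereocentre in the product.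

From these structures the forecaster reasoned that the trifluoromethyl group would make C6 more electrophilic. The forecaster reasoned that C6 should bond to the exposed C8 and leave partial positive charge on C5. The forecaster expected N9-C5 to trail C6-C8, since the nitrogen end should be the less electrophilic and the more hindered one. Both bonds should still be long at the transition state, with C6-C8 the shorter of the two. The forecaster thought that partner A would be a reactive dipole with its empty orbital lowered by the trifluoromethyl group. The forecaster judged that the quaternary centre and the acetal would add some cost to the barrier above the complex. With long forming bonds, the transition state was expected to sit early on the path.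

For everything that comes next, the setting, unless another is named: electronic energy with zero-point energy, ωB97M-V/def2-TZVP//B3LYP-D3(BJ)/def2-SVP, the gas phase, with a barrier measured from the complex of the two partners. The path has a single stage. Along that path the calculation finds a barrier that comes to 11.3 kcal/mol above the complex of the two partners, in electronic energy with zero-point energy at ωB97M-V/def2-TZVP//B3LYP-D3(BJ)/def2-SVP in the gas phase. The blind forecast of 12.5 kcal/mol for the barrier in electronic energy with zero-point energy above the complex of the two partners at ωB97M-V/def2-TZVP//B3LYP-D3(BJ)/def2-SVP in the gas phase came out 1.2 kcal/mol too high, which counts as a hit. For the whole step the computed result is a reaction energy of -66.5 kcal/mol between the minima at the two ends of the path, in electronic energy with zero-point energy at ωB97M-V/def2-TZVP//B3LYP-D3(BJ)/def2-SVP in the gas phase.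

What the saddle point asks of each partner comes next. Its geometry demands 9.7 kcal/mol of electronic energy to distort partner A into its transition-state shape at B3LYP-D3(BJ)/def2-SVP in the gas phase. The same geometry demands 3.8 kcal/mol of electronic energy to distort partner B into its transition-state shape at B3LYP-D3(BJ)/def2-SVP in the gas phase. Against these stands an electronic interaction energy of -13.5 kcal/mol between the two distorted partners at the transition state at B3LYP-D3(BJ)/def2-SVP in the gas phase. For partner A the calculation places the HOMO of partner A at -7.0 eV at B3LYP-D3(BJ)/def2-SVP and the LUMO of partner A at -1.4 eV at B3LYP-D3(BJ)/def2-SVP. For partner B it places the HOMO of partner B at -7.0 eV at B3LYP-D3(BJ)/def2-SVP and the LUMO of partner B at 0.1 eV at B3LYP-D3(BJ)/def2-SVP. Among these frontier orbitals, the gap from the HOMO of partner B to the LUMO of partner A at B3LYP-D3(BJ)/def2-SVP, 5.6 eV, is smaller than the gap from the HOMO of partner A to the LUMO of partner B at B3LYP-D3(BJ)/def2-SVP, 7.2 eV.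

Turning to the geometry of the saddle point, the optimised structure has C6-C8 measuring 2.36 Å at the transition state. The forecast of 2.20 Å for C6-C8 came out 0.16 Å too short. The other forming bond appears with N9-C5 measuring 2.55 Å. The forecast of 2.60 Å for N9-C5 came out 0.05 Å too long, which counts as a hit. The path closes on C6-C8 measuring 1.51 Å at the product end of the path and N9-C5 measuring 1.49 Å.

How far have the bonds come at the saddle point? Charges are IAO charges and bond orders are Wiberg bond orders in the IAO basis, at B3LYP-D3(BJ)/def2-SVP. The two forming bonds show a C6-C8 bond order of 0.22 at the transition state and an N9-C5 bond order of 0.14. The bonds already present in the partners show a C6-N7 bond order of 1.99, a C8-C5 bond order of 1.69 and an N9-N7 bond order of 1.55. C6-C8 has made 22% of its change in bond order, and N9-C5 has made 15% of its change in bond order. The two forming bonds have made 19% of their change in bond order on average, and the calculation reports a synchronicity of 0.82 at the transition state. The blind forecast that the transition state would be early holds: the saddle point is early.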